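Take the reactant end of the path, where no bond has begun to change yet, and read the step as drawn: `CC(C)C[C:5]1=[CH:8][CH:10]=[CH:6][CH2:9][S:7](=O)(=O)[CH2:1]1>>CC(C)C[C:5](/[CH:8]=[CH:10]\[CH:6]=[CH2:9])=[CH2:1].O=[S:7]=O`. As drawn, from left to right, this step is a cheletropic loss of sulfur dioxide from a 2,7-dihydrothiepine 1,1-dioxide to a hexa-1,3,5-triene whose middle double bond is cis along the chain.

What I look for in a drawing like this is what leaves and what stays. The starting material is a cyclic sulfone, `CC(C)C[C:5]1=[CH:8][CH:10]=[CH:6][CH2:9][S:7](=O)(=O)[CH2:1]1`. Its ring has seven atoms, six carbons and one sulfur. Walk round it from the sulfur. S7 carries two oxygens and is bonded to two ring methylene carbons, C1 and C9. From C1 the ring goes on to C5, then across a double bond to C8, over a single bond to C10, across a second double bond to C6, and over a single bond to C9, which closes back onto S7. So the ring holds a diene running from C5 to C6, and each end of that diene is bonded to a methylene carbon that is tied to the sulfur.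

The ring has one substituent, an isobutyl group on C5, joined through its own methylene carbon. C5 therefore carries no hydrogen, while C8, C10 and C6 carry one each. The two carbons on sulfur are bonded to different neighbours: C1 to the substituted carbon C5, and C9 to C6, which bears a hydrogen.

Now the changes. Two bonds break, C9-S7 and C1-S7, and S7 leaves with its two oxygens as sulfur dioxide, `O=S=O`. The six ring carbons stay joined as one open chain, `CC(C)C[C:5](/[CH:8]=[CH:10]\[CH:6]=[CH2:9])=[CH2:1]`. Along that chain the double bonds shift by one position. C5-C1 rises to a double bond. C10-C8 rises to a double bond. C9-C6 rises to a double bond. C8-C5 drops to a single bond, and C6-C10 drops to a single bond. C1 and C9 end as the two methylene termini of the chain. The isobutyl group stays on C5, and no bond inside it changes. No hydrogen moves, and the carbon skeleton of the reactant is kept whole in the product.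

At B3LYP-D3(BJ)/def2-SVP in the gas phase: electronic energies, counted from the minimum at the reactant end of the path; a bond's progress is the share made of its change in Wiberg bond order between the path's two ends. The barrier comes to 21.0 kcal/mol, the reaction energy to +15.1 kcal/mol. The saddle point in numbers: C9-S7 2.51 Å (bond order 0.20) and C1-S7 2.25 Å (bond order 0.34). There the two breaking bonds have come 66% of their way on the mean; in its class, 106 steps computed alike, the median is 64% and eight of ten lie between 59% and 67%: this step lies at the upper edge of that span, within a point of its end. Up to a reaction energy of +12.3 kcal/mol, their median, these steps make up the less uphill half, with saddle points at a median of 63%; the other half at 65%: 2 points apart, the less uphill half the less far along, but step by step the tie is weak (a correlation of +0.47 between reaction energy and progress; under +0.50): in this class the two halves do not part clearly; this step is of the more uphill half. Three classes computed alike, in the order of their median reaction energies, each with that median and with the median of how far the bonds have come at its saddle points: an addition of a singlet carbene to an alkene (cyclopropanation), 40 steps: -47.4 kcal/mol, 34%; a 6 pi electrocyclic ring closure, 176 steps: -22.7 kcal/mol, 40%; this step's class, 106 steps: +12.3 kcal/mol, 64%. On a next step of this step's class allow for 5 points to either side of the class's median: eight of ten or more of its steps lie within that. On the same geometries the more reliable ωB97M-V/def2-TZVP gives this step a barrier of 38.0 kcal/mol and a reaction energy of +25.7 kcal/mol. At ωB97M-V/def2-TZVP the median reaction energy for this step's class would be about +22 kcal/mol in place of +12.3 kcal/mol.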